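Which bonds have to be made and broken in `C[S:3][O:5][C@H:8](c1cccnc1)[C:9]#[CH:2]>>C[S@:3]([CH:2]=[C:9]=[CH:8]c1cccnc1)=[O:5]`? C2-S3 has to form, joining the terminal alkyne carbon to sulfur, and C8-O5 has to break.

As drawn, from left to right, this step is a [2,3]-sigmatropic rearrangement of a propargylic sulfenate to an allenyl sulfoxide.

What does the reactant hold at these atoms? S3 has two neighbours: a methyl group and O5, each joined by a single bond. O5 links S3 to C8. C8 bears one hydrogen, a pyridine ring and the ethynyl group, and it is the one stereocentre drawn in this molecule. Within the ethynyl group, C9 is attached to C8 and triple-bonded to C2, and C2 carries the terminal hydrogen.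

What does the pyridine ring bring to the step? It has six ring atoms, one of them nitrogen, and it is joined to C8 through a ring carbon separated from that nitrogen by one other ring carbon. None of its bonds changes, and neither does the bond to the methyl group on S3.

What is new in the product, `C[S@@:3](=[O:5])[CH:2]=[C:9]=[CH:8]c1cccnc1`? C2-C9 drops to a double bond, C9-C8 rises to a double bond, and O5-S3 rises to a double bond. C2, C9 and C8 now form an allene. S3 bears the methyl group, O5 and C2, and the drawn configuration stands at S3. O5 has S3 as its one neighbour.

Which atoms take part in the ring at the saddle point? The reacting atoms C2, C9, C8, O5 and S3 form a ring of five atoms there.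

Counted from the reactant at its lowest located minimum: electronic energies, gas phase, geometries from B3LYP-D3(BJ)/def2-SVP throughout. This step's barrier is 17.9 kcal/mol at B3LYP-D3(BJ)/def2-SVP and 22.0 kcal/mol at ωB97M-V/def2-TZVP: it moves by +4.1 kcal/mol. That move has a median of +1.7 kcal/mol in its class (42 steps computed alike) and runs from +0.2 kcal/mol to +3.6 kcal/mol in eight of ten: this step lies over the upper end of that span. Add the class's median to a barrier at B3LYP-D3(BJ)/def2-SVP: in eight of ten or more of these steps the sum lay within 1.9 kcal/mol of the barrier at ωB97M-V/def2-TZVP; on a next step of the class allow for as much. For this step the sum did not come within the allowance: 19.6 kcal/mol, 2.4 kcal/mol from its barrier at ωB97M-V/def2-TZVP; taken as it is, the barrier at B3LYP-D3(BJ)/def2-SVP misses that at ωB97M-V/def2-TZVP by 4.1 kcal/mol; this step is one of the 42 steps counted.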